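In `[CH:6]#[N+:7][CH2-:4].CCOC(=O)[CH:9]=[C:2](C)C>>CCOC(=O)[C@H:9]1[CH:6]=[N:7][CH2:4][C:2]1(C)C`, the alkene carbon C9 bears an ethyl ester group and one hydrogen, and the alkene carbon C2 bears two methyl groups. The step drawn here, read from left to right, is a 1,3-dipolar cycloaddition of a nitrile ylide to an alkene. The nitrile ylide `[CH:6]#[N+:7][CH2-:4]` is a chain of three heavy atoms: C6 carries one hydrogen and is triply bonded to N7, N7 bears the formal positive charge, and C4, a methylene end, bears the formal negative charge. The alkene `CCOC(=O)[CH:9]=[C:2](C)C` joins C9 and C2 by its double bond, with the carbonyl carbon of the ester attached directly to C9. Two new bonds are drawn: C6-C9 forms at the ester-bearing carbon, and C4-C2 forms at the carbon with the methyl groups. C9-C2 drops to a single bond. In the product `CCOC(=O)[C@H:9]1[CH:6]=[N:7][CH2:4][C:2]1(C)C`, C6 and N7 are joined by a double bond, and no formal charge remains on N7 or C4. The new ring has five members, C9, C6, N7, C4 and C2, and C9 is a stereocentre with one configuration drawn. As its zero a barrier has the separated molecules; the level is B3LYP-D3(BJ)/def2-SVP throughout, and the kind of energy is electronic; nothing was optimised in a solvent model: the gas-phase geometries are kept, and the energy in such a model is computed on them as they are. This step's barrier is 5.2 kcal/mol in the gas phase and 5.9 kcal/mol in a conductor-like polarizable continuum model of toluene: a change of +0.7 kcal/mol. In the class as counted, 166 steps, eight of ten shifts lie from +0.5 kcal/mol to +1.5 kcal/mol, around a median of +1.0 kcal/mol; this step belongs to those counted and lies within that span. With a further step of the class in view, the barrier in the conductor-like model of toluene is estimated as the one in the gas phase plus 1.0 kcal/mol; that estimate has a margin of 0.5 kcal/mol, the farthest that the span runs from its median; the margin speaks of the shift alone and leaves open whether the continuum model is right. For the step at hand, 5.2 kcal/mol plus 1.0 kcal/mol gives 6.2 kcal/mol; computed in the conductor-like model of toluene, the barrier is 5.9 kcal/mol, so that 0.3 kcal/mol lies between the two, inside the margin; the barrier in the gas phase, left as it is, lies 0.7 kcal/mol from the value computed in the conductor-like model of toluene.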